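Notes on a one-group swap. Start with the two molecules as drawn: `C=C(C=O)C[S@@](C)=O` and `C=C(C[S@@](C)=O)N(C)C(C)=O`. Each has a sulfur carrying a methyl group and an oxygen, a methylene bridge from that sulfur to an alkene carbon, and a terminal methylene on the alkene. The swap sits on that alkene carbon: a formyl group, joined through its carbon, in one member, and an acetyl(methyl)amino group, joined through its nitrogen, in the other.

With labels, the formyl member runs `C[S@:3]([CH2:2][C:1](C=O)=[CH2:8])=[O:7]>>C[S:3][O:7][CH2:8][C:1](C=O)=[CH2:2]`. C1 is the alkene carbon with the varied group, C2 the methylene on sulfur, C8 the terminal methylene, S3 the sulfur and O7 the oxygen, and the acetyl(methyl)amino member uses the same labels. C8-O7 forms and C2-S3 breaks. C1-C2 rises to a double bond, C8-C1 drops to a single bond, and S3-O7 drops to a single bond. The reacting atoms C1, C2, S3, O7 and C8 form a ring of five atoms at the transition state. C1 takes on no new partner and loses none. The varied group therefore stands on the atom between the two carbons that do.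

Before any numbers, here is what a blind forecast made of this. The forecaster reasoned that the three-carbon unit would take on cationic character in the transition state, and mistakenly centred it on C1, whereas an allyl cation carries its charge on the end carbons, here C2 and C8. From that mistaken premise, the forecaster argued that a nitrogen lone pair on C1 would stabilise that electron deficiency. The forecaster expected the amide carbonyl to dampen that donation somewhat. The formyl group was expected to withdraw electron density and to penalise the electron-poor allylic fragment. The forecaster concluded that the acetyl(methyl)amino member would have the lower barrier, and it guessed how large the gap to the formyl member would be.

Unless something else is named, an energy here is an electronic energy at ωB97M-V/def2-TZVP on geometries from B3LYP-D3(BJ)/def2-SVP in the gas phase, and a barrier is counted from the reactant at its lowest located minimum. The blind forecast that the acetyl(methyl)amino member would have the lower barrier does not hold: the barrier in electronic energy above the reactant at its lowest located minimum at ωB97M-V/def2-TZVP//B3LYP-D3(BJ)/def2-SVP in the gas phase for the acetyl(methyl)amino member, 26.9 kcal/mol, is higher than that for the formyl member, 24.2 kcal/mol. As for the size of the gap, the blind forecast of 2.5 kcal/mol for the gap by which the acetyl(methyl)amino member would lie below the other, both barriers taken in electronic energy above the reactant at its lowest located minimum at ωB97M-V/def2-TZVP//B3LYP-D3(BJ)/def2-SVP in the gas phase, came out 5.2 kcal/mol too large. Going from the formyl group to the acetyl(methyl)amino group on C1, the barrier in electronic energy above the reactant at its lowest located minimum at ωB97M-V/def2-TZVP//B3LYP-D3(BJ)/def2-SVP in the gas phase of the acetyl(methyl)amino member lies 2.7 kcal/mol above that of the formyl member.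

Now the two transition states, one bond at a time. By bond order is meant the Wiberg bond order in the IAO basis, by charge the IAO charge, at B3LYP-D3(BJ)/def2-SVP. The varied group stands next to C2 and C8. The bonds to ask about are C2-S3 and C8-O7. At the transition state of the formyl member, C8-O7 and C2-S3 are about equally far along, while at the transition state of the acetyl(methyl)amino member, C2-S3 is further along than C8-O7. Evenness has a number of its own: the synchronicity at the transition state of the acetyl(methyl)amino member, 0.81, is smaller than that at the transition state of the formyl member, 0.97. Next, overall progress. The two members are about the same in the mean share of their change in bond order that the two forming and breaking bonds have made and the charge on O7, all at the transition state. As for position along the path, the transition state is central in both members.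

The product side comes next, and the reaction energy in electronic energy between the separate, relaxed molecules of the two sides at ωB97M-V/def2-TZVP//B3LYP-D3(BJ)/def2-SVP in the gas phase for the formyl member, 3.5 kcal/mol, is higher than that for the acetyl(methyl)amino member, 1.0 kcal/mol. For the level that supplied the geometries, the barrier in electronic energy above the reactant at its lowest located minimum at B3LYP-D3(BJ)/def2-SVP in the gas phase for the formyl member, 13.2 kcal/mol, is lower than that for the acetyl(methyl)amino member, 14.9 kcal/mol.

Now the charges on the reacting atoms, member against member. At the carbon end of the breaking bond, the charge on C2 at the transition state of the formyl member, -0.26 e, is more positive than that at the transition state of the acetyl(methyl)amino member, -0.29 e. At the carbon that receives the oxygen, the charge on C8 at the transition state of the acetyl(methyl)amino member, -0.18 e, is more negative than that at the transition state of the formyl member, -0.13 e. At the sulfur, the charge on S3 at the transition state of the acetyl(methyl)amino member, 0.64 e, is more negative than that at the transition state of the formyl member, 0.70 e.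

Does the charge on S3 at the transition state go along with the barrier in this pair?

In this pair the lower barrier in electronic energy above the reactant at its lowest located minimum at ωB97M-V/def2-TZVP//B3LYP-D3(BJ)/def2-SVP in the gas phase goes with the more positive charge on S3 at the transition state.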